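The methoxymethyl member: `COC[C@@H:4](C)[OH:7].C1C[C:3](=[O:1])C1>>COC[C:4](C)=[O:7].C1C[CH:3]([OH:1])C1`

The 3-furyl member: `C[C@H:4](c1ccoc1)[OH:7].C1C[C:3](=[O:1])C1>>C[C:4](c1ccoc1)=[O:7].C1C[CH:3]([OH:1])C1`

The pair shown is made of two reactions of a single class: from left to right as drawn, an uncatalysed transfer of two hydrogens from an alcohol to a carbonyl group each time.

One group differs between the two structures: C4 bears a methoxymethyl group in the methoxymethyl member and a 3-furyl group in the 3-furyl member. Left-hand side, in each member: a secondary alcohol with C4 as its alcohol carbon and O7 as its hydroxyl oxygen, plus cyclobutanone, a four-membered ring with C3 as its carbonyl carbon and O1 as its carbonyl oxygen. Right-hand side, in each member: a ketone with its carbonyl group at C4, plus cyclobutanol with its hydroxyl group on C3. Bond changes, the same for both members: two bonds are new on the right-hand side, H4-C3 and H7-O1. Two are gone, H4-C4 and O7-H7. C4-O7 rises to a double bond, and C3-O1 drops to a single bond. Note for later: the changed group sits directly on C4 on both sides, so it stands on an atom whose bonds change. In the methoxymethyl member its methylene carbon is the atom bonded to C4; in the 3-furyl member that atom is a carbon of the five-membered furan ring. On neither side is the group in the same molecule as C3 or O1.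

The four reaction energies are computed at B3LYP-D3(BJ)/def2-SVP for the gas phase; the four numbers rest on the structures optimised at B3LYP-D3(BJ)/def2-SVP, on which the harmonic frequencies are computed at the same level; lower means further towards the negative; at 1.0 kcal/mol or less apart, two reaction energies are too close to call; one definition serves both members: right-hand side less left-hand side, taken between the separate, relaxed molecules of the two sides; free energy is meant at 298.15 K, with each molecule as an ideal gas at 1 atm.

The methoxymethyl member's reaction energy in electronic energy amounts to 4.4 kcal/mol, the 3-furyl member's to -2.6 kcal/mol; the two differ by 7.0 kcal/mol, with the 3-furyl member the lower.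

In free energy the methoxymethyl member shows a reaction energy of 3.9 kcal/mol, the 3-furyl member one of -1.7 kcal/mol; the 3-furyl member's reaction energy is the lower of the two, by 5.6 kcal/mol.

Subtracting the methoxymethyl member's reaction energy from the 3-furyl member's gives the energy of a formal exchange: the 3-furyl member's reaction forwards, the methoxymethyl member's backwards.

From electronic energy to free energy, -0.5 kcal/mol is the shift of the methoxymethyl member's reaction energy and +0.9 kcal/mol that of the 3-furyl member's; the difference between the two changes by 1.4 kcal/mol, from -7.0 kcal/mol to -5.6 kcal/mol.

In this class, where 242 pairs of 215 reactions are counted, a reaction energy shifts by 0.9 kcal/mol in the median, a difference by 0.4 kcal/mol (sizes only); eight in ten differences change by 0.9 kcal/mol at most; 153 pairs can be ranked in electronic energy, and in free energy the ranking is unchanged in 142, reversed in none and lost, as too close, in 11; this pair is part of that count.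

In the case of one more pair from this class, estimate the difference in free energy by the one in electronic energy; eight times out of ten the two lie within 0.9 kcal/mol; in 142 of the 153 ranked pairs the lower member stays the same; for a single reaction energy the median shift is 0.9 kcal/mol, two times the difference's 0.4 kcal/mol or more; the 0.9 kcal/mol reflects how the differences scatter, not how accurate the harmonic treatment is.

The rule, applied to this pair, misses by 1.4 kcal/mol, outside the 0.9 kcal/mol allowed; and the 3-furyl member keeps the lower reaction energy from electronic energy to free energy.

How often such an estimate holds was counted on some computed cases of the class; for further cases it may hold less often.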